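`COC(=O)[C:3](C#N)=[N+:4]=[N-:2].CS[C:5]#[CH:8]`

On C3 of `COC(=O)[C:3](C#N)=[N+:4]=[N-:2]`, the diazo carbon, sit a methyl ester group and a cyano group; next to C3 stands N4, which carries a formal positive charge, and beyond it N2, the end atom of the chain, which carries a formal negative charge. The partner, `CS[C:5]#[CH:8]`, is a terminal alkyne: C5 bears a methylsulfanyl group through its sulfur atom, and C8 bears one hydrogen. The product side is one molecule, `COC(=O)[C@@:3]1(C#N)[N:4]=[N:2][CH:8]=[C:5]1SC`. As drawn, from left to right, this step is a 1,3-dipolar cycloaddition of a diazo compound to an alkyne.

Two bonds are new on the product side. C3-C5 forms between the diazo carbon and the sulfur-bearing alkyne carbon, and N2-C8 forms between the end nitrogen and the carbon that bears the hydrogen. None of the bonds of the two reactants is gone altogether. C3-N4 drops to a single bond. C5-C8, a triple bond in the alkyne, is drawn as a double bond in the product. The formal charges on N4 and N2 are absent from the product. The five-membered ring of the product runs through C3, N4, N2, C8 and C5. In that ring C3 carries the ester group, the cyano group, N4 and C5, and it is drawn as a stereocentre with one configuration.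

By reaction energy is meant the difference between the separate, relaxed molecules of the two sides; one set of geometries, optimised at B3LYP-D3(BJ)/def2-SVP, serves both levels; the energies are electronic, in the gas phase. The reaction energy of this step is -34.7 kcal/mol at B3LYP/def2-SVP, -43.2 kcal/mol at B3LYP-D3(BJ)/def2-SVP; the shift is -8.5 kcal/mol. For this class (479 counted steps), the shift has its median at -7.3 kcal/mol; -9.5 kcal/mol to -5.5 kcal/mol holds eight of ten; this step, one of those counted, lies inside that span. With a further step of this class in hand, its reaction energy at B3LYP/def2-SVP less 7.3 kcal/mol stands for the one at B3LYP-D3(BJ)/def2-SVP, with a margin of 2.2 kcal/mol (how far that span reaches from its median); the margin tells how well the one level can stand in for the other in this class, not how accurate either is. For this step the rule yields -34.7 kcal/mol less 7.3 kcal/mol, that is -42.0 kcal/mol; the calculation at B3LYP-D3(BJ)/def2-SVP has -43.2 kcal/mol; the difference, 1.2 kcal/mol, is inside the margin.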